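`CC1O[CH:8]([OH:5])[CH2:2]O[C:3]1=[O:9]`

Six atoms, C2, C3, O9, H5, O5 and C8, make up the ring of the reacting atoms at the saddle point of `CC1O[CH:8]([OH:5])[CH2:2]O[C:3]1=[O:9]>>CC(O[CH:8]=[O:5])[C:3]1([OH:9])O[CH2:2]1`. In this step, as in every member of its class, a carbon-carbon bond forms, a hydrogen-oxygen bond forms, a carbon-carbon bond breaks, a hydrogen-oxygen bond breaks, a carbon-oxygen single bond becomes a double bond and a carbon-oxygen double bond becomes a single bond; the members are steps that start from one molecule, all from two public data sets and recomputed here. Membership goes by the changing bonds and by which of them share an atom, not by what else the molecule bears; the largest member has 10 non-hydrogen atoms. The reactant is a cyclic ester: a ring of six atoms, four carbons and two oxygens, with a methyl group on one ring carbon. C3 is the carbonyl carbon, double-bonded to O9, and it carries the ester oxygen of the ring. C8 is a hemiacetal carbon: it bears one hydrogen, the hydroxyl group of O5 and H5, and the other ring oxygen. C2 is the methylene group between C8 and the ester oxygen. The methyl-bearing ring carbon links C3 to the oxygen on C8. C8-C2 breaks and C2-C3 forms. O5-H5 breaks and O9-H5 forms. C8-O5 rises to a double bond and C3-O9 drops to a single bond. New in the product is an epoxide, a ring of three atoms. It holds C2, C3 and the former ester oxygen. C3 now bears the hydroxyl group of O9 and the former H5, and C8 is the carbon of a formate ester, with O5 as its carbonyl oxygen. Both barriers count from the minimum at the reactant end of the path, at B3LYP-D3(BJ)/def2-SVP in the gas phase, with geometries and harmonic frequencies of that level; in this class one molecule passes through the saddle point. A barrier with zero-point energy is the electronic barrier plus the change in the energy that vibrations retain at absolute zero. For this step the calculation gives 67.0 kcal/mol in electronic energy and 63.0 kcal/mol with zero-point energy: its correction is -4.0 kcal/mol. 162 steps counted for the class: a median correction of -3.3 kcal/mol, four in five between -4.6 kcal/mol and -2.2 kcal/mol; this step's correction lies inside that range. The rule to carry over: electronic barrier less 3.3 kcal/mol gives the barrier with zero-point energy, within 1.3 kcal/mol for at least four in five counted steps. On this step the rule predicts 63.7 kcal/mol, the calculation finds 63.0 kcal/mol, 0.7 kcal/mol away, inside the margin.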